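`O=[c:7]1[o:3][c:4](-c2ccc(Oc3ccccc3)s2)[n:9][s:1]1`

A thiophene ring sits on C4 and a carbonyl oxygen on C7 in the five-membered ring on the left of the reaction `O=[c:7]1[o:3][c:4](-c2ccc(Oc3ccccc3)s2)[n:9][s:1]1>>O=[C:7]=[O:3].c1ccc(Oc2ccc([C:4]#[N+:9][S-:1])s2)cc1`. As drawn, from left to right, this step is a loss of carbon dioxide from a 1,3,4-oxathiazol-2-one to a nitrile sulfide. The ring of the reactant `O=[c:7]1[o:3][c:4](-c2ccc(Oc3ccccc3)s2)[n:9][s:1]1` runs S1, C7, O3, C4, N9 and back to S1. C7 stands between S1 and O3 and carries the exocyclic oxygen as a carbonyl group. C4 stands between O3 and N9 and bears the thiophene ring, joined through a carbon next to the thiophene sulfur. The other carbon next to that sulfur carries a phenoxy group, an oxygen bridge to a phenyl ring. N9 bears no substituent and is bonded to C4 and S1 alone. S1 is bonded to N9 and C7 alone. No hydrogen sits on any atom of the five-membered ring. The thiophene ring, the bridging oxygen and the phenyl ring have no bond that changes in the step as drawn. Two bonds of the five-membered ring break, C4-O3 and S1-C7, and no new bond forms between separate atoms. The nitrogen-sulfur bond stays in place. The ring is thereby cut into two fragments. C7-O3 rises to a double bond, and C7 with its two oxygens leaves as carbon dioxide, `O=C=O`. In the other product, `[S-:1][N+:9]#[C:4]c1ccc(Oc2ccccc2)s1`, C4-N9 is drawn as a triple bond, C4 bears the thiophene ring, N9 bears a formal positive charge, and S1 is a terminal atom with a formal negative charge. The geometries come from B3LYP-D3(BJ)/def2-SVP; the barriers, electronic energies in the gas phase, count from the reactant at its lowest located minimum. The barrier of this step: 39.8 kcal/mol at M06-2X/def2-TZVP; 40.2 kcal/mol at ωB97M-V/def2-TZVP; the move, +0.4 kcal/mol. For that change the class's median is +1.1 kcal/mol over 170 steps computed alike; eight of ten lie between +0.7 kcal/mol and +1.2 kcal/mol; this step lies under the lower end of that span. The barrier at M06-2X/def2-TZVP with the class's median added came within 0.4 kcal/mol of the barrier at ωB97M-V/def2-TZVP in eight of ten or more of these steps: allow for as much on a next step of the class. This step's own sum, 40.9 kcal/mol, misses its barrier at ωB97M-V/def2-TZVP by 0.7 kcal/mol: more than the allowance; without the median added the miss is 0.4 kcal/mol; this step is itself among the 170 steps counted.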